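Which bonds change in the step `Fc1ccccc1[C:8]1=[C:3](C(F)(F)F)[CH2:6][N:7]=[N:2][CH2:9]1>>Fc1ccccc1[C:8]([C:3](C(F)(F)F)=[CH2:6])=[CH2:9].[N:7]#[N:2]`, between which labelled atoms, and what is each molecule on the two sides?

C6 and C9, the carbons that lose nitrogen, are methylene carbons, and each is joined to one end of the double bond N2-N7. C6 stands next to C3, which carries the trifluoromethyl group. C9 stands next to C8, which carries the ortho-fluorophenyl group. C3 and C8 are linked to each other by a double bond. The reactant `Fc1ccccc1[C:8]1=[C:3](C(F)(F)F)[CH2:6][N:7]=[N:2][CH2:9]1` is a ring of six atoms, in the order C8, C3, C6, N7, N2, C9. The product side holds two separate molecules: the open-chain diene `[CH2:9]=[C:8]([C:3](=[CH2:6])C(F)(F)F)c1ccccc1F`, with the carbon chain C9, C8, C3, C6, and dinitrogen, `[N:7]#[N:2]`, made up of N7 and N2.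

The step drawn here, read from left to right, is a retro-Diels-Alder loss of dinitrogen from a 3,6-dihydropyridazine to a diene.

Two bonds break, C6-N7 and C9-N2, one at each end of the nitrogen pair, and the ring opens at these two places. No bond forms between atoms that were unbonded in the reactant. C6-C3, a single bond in the ring, rises to a double bond, and C6 becomes a methylene end of the diene. C8-C9 rises to a double bond in the same way, and C9 becomes the other methylene end. C3-C8 drops to a single bond, which joins the two new double bonds of the diene. N2-N7, double in the ring, is a triple bond in dinitrogen.

Electronic energies in the gas phase are used throughout; one set of geometries, optimised at B3LYP-D3(BJ)/def2-SVP, serves both levels; reaction energies are differences between the separate, relaxed molecules of the two sides. From M06-2X/def2-TZVP to ωB97M-V/def2-TZVP this step's reaction energy goes from -36.4 kcal/mol to -35.2 kcal/mol; that is a shift of +1.2 kcal/mol. Within the class, over 345 counted steps, the same change of level shifts the reaction energy by +1.1 kcal/mol in the median, by +0.6 kcal/mol to +1.8 kcal/mol in eight of ten; among those counted, this step lies inside that span. With a further step of this class in hand, the reaction energy at ωB97M-V/def2-TZVP is estimated as the one at M06-2X/def2-TZVP plus 1.1 kcal/mol, with a margin of 0.7 kcal/mol, as far as that span reaches from the median; the margin tells how well the one level can stand in for the other in this class, not how accurate either is. This step by the rule: -36.4 kcal/mol plus 1.1 kcal/mol comes to -35.3 kcal/mol; the calculation at ωB97M-V/def2-TZVP has -35.2 kcal/mol; the difference, 0.1 kcal/mol, is inside the margin.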